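Which groups sit on the reacting atoms? Before any energy, the drawing has to answer that. The ethoxy member is `O=C1CC[N+:8](=[CH2:4])[N-:2]1.CCO[C:9](C)=[CH2:3]>>CCO[C@@:9]1(C)[CH2:4][N:8]2CCC(=O)[N:2]2[CH2:3]1`, and the ethyl member is `O=C1CC[N+:8](=[CH2:4])[N-:2]1.CC[C:9](C)=[CH2:3]>>CC[C@:9]1(C)[CH2:4][N:8]2CCC(=O)[N:2]2[CH2:3]1`. Both start from `[CH2:4]=[N+:8]1CCC(=O)[N-:2]1`, where the methylene end C4 stands on N8 and N2 stands next to the ring carbonyl. In `[CH2:3]=[C:9](C)OCC`, C9 bears a methyl and an ethoxy group, while C3 is a bare methylene end. In `[CH2:3]=[C:9](C)CC`, an ethyl group takes the place of the ethoxy group on C9. Two bonds form, C4-C9 and N2-C3. The group that varies therefore stands on an atom that gains a bond. C4-N8 drops to a single bond, and C9-C3 drops to a single bond.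

From the structures alone, what should that group do? The forecaster reasoned that the acyl group on N2 would pull electron density out of the ring partner. It expected electrons to flow from the alkene into that partner. The forecaster judged the difference between the two groups to be electronic. An oxygen lone pair on C9 should make C3 strongly nucleophilic, and it should stabilise positive character developing at C9 by direct donation. An ethyl group would give only weak stabilisation and would leave an ordinary olefin. The forecaster expected the ethoxy member to have the clearly lower barrier, and it guessed a definite size for that gap. The setting, unless another is named: electronic energy, ωB97M-V/def2-TZVP//B3LYP-D3(BJ)/def2-SVP, the gas phase, with a barrier measured from the separated molecules. The blind forecast that the ethoxy member would have the lower barrier does not hold: the barrier in electronic energy above the separated molecules at ωB97M-V/def2-TZVP//B3LYP-D3(BJ)/def2-SVP in the gas phase for the ethyl member, 14.5 kcal/mol, is lower than that for the ethoxy member, 20.1 kcal/mol. On the size of the gap, the blind forecast of 4.0 kcal/mol for the gap by which the ethoxy member would lie below the other, both barriers taken in electronic energy above the separated molecules at ωB97M-V/def2-TZVP//B3LYP-D3(BJ)/def2-SVP in the gas phase, came out 9.6 kcal/mol too large.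

Which separation must any account of the transition states face? In the calculation, the barrier in electronic energy above the separated molecules at ωB97M-V/def2-TZVP//B3LYP-D3(BJ)/def2-SVP in the gas phase of the ethoxy member lies 5.6 kcal/mol above that of the ethyl member.

Now the transition states, one bond at a time. The varied group stands on C9. The bond to ask about next is C4-C9. C4-C9 at the transition state of the ethyl member, 2.16 Å, is longer than that bond at the transition state of the ethoxy member, 2.11 Å. What of N2-C3, the other new bond, closing at the methylene end of the alkene? N2-C3 at the transition state of the ethoxy member, 2.16 Å, is shorter than that bond at the transition state of the ethyl member, 2.23 Å.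

Lengths alone leave open how far each bond has come. The bond orders are of Wiberg's kind, in the IAO basis, at B3LYP-D3(BJ)/def2-SVP. The two members are about the same in the share of its change in bond order that C4-C9 has made and the share of its change in bond order that N2-C3 has made, all at the transition state.

Where does the step end for each member? The reaction energy in electronic energy between the separate, relaxed molecules of the two sides at ωB97M-V/def2-TZVP//B3LYP-D3(BJ)/def2-SVP in the gas phase for the ethoxy member, -38.7 kcal/mol, is higher than that for the ethyl member, -43.6 kcal/mol.

A sceptic also asks for the barriers at the geometry's own level: the barrier in electronic energy above the separated molecules at B3LYP-D3(BJ)/def2-SVP in the gas phase for the ethoxy member, 14.7 kcal/mol, is higher than that for the ethyl member, 9.7 kcal/mol.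

Does the N2-C3 distance go along with the barrier here?

In this pair the lower barrier in electronic energy above the separated molecules at ωB97M-V/def2-TZVP//B3LYP-D3(BJ)/def2-SVP in the gas phase goes with the longer N2-C3 distance at the transition state.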